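The reactant `C[C:8]1=[CH:4][C:5](=[O:3])[C:1](C)(O)[NH:6]1` is a five-membered ring. C1 carries a methyl group and a hydroxyl group and sits between the carbonyl carbon C5 and the nitrogen N6. C8 carries a methyl group, is bonded to N6 and is drawn with a double bond to C4. C4 in turn is bonded to C5, whose oxygen is O3.

What has to change to reach `C[C:8]1([CH:4]=[C:5]=[O:3])[NH:6][C:1]1(C)O`? C1-C5 breaks, and C1-C8 forms. C1, C8 and N6 then make up a three-membered ring as drawn. C8-C4 drops to a single bond, and C5-C4 rises to a double bond, so that C5 ends up outside the ring, doubly bonded to both C4 and O3.

At the saddle point, four of the six labelled atoms form a ring, and a bond that changes only in its computed order lies outside it.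

How is the height of this saddle point to be counted? For everything that comes next, the level is B3LYP-D3(BJ)/def2-SVP in the gas phase and the energies are given in electronic energy, unless something else is named; a barrier is counted from the minimum at the reactant end of the path. The saddle point and the minima on both sides were optimised there, and each other level is a single point on those structures.

How does the barrier respond when the dispersion term is set aside? In the calculation, at B3LYP-D3(BJ)/def2-SVP, in electronic energy, the D3(BJ) dispersion term moves the barrier, counted from the minimum at the reactant end of the path, by 0.1 kcal/mol, which counts as about the same.

What does a change of both functional and basis set do to the barrier? Here the computed answer is that going from B3LYP-D3(BJ)/def2-SVP to M06-2X/def2-TZVP//B3LYP-D3(BJ)/def2-SVP, in electronic energy in the gas phase, moves the barrier, counted from the minimum at the reactant end of the path, by 0.5 kcal/mol, which counts as about the same.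

How high, then, is the barrier at each level? With the levels side by side, the barrier in electronic energy above the minimum at the reactant end of the path in the gas phase, always with the saddle point and the minima on both sides as optimised at B3LYP-D3(BJ)/def2-SVP, comes to 87.7 kcal/mol at B3LYP-D3(BJ)/def2-SVP, 87.6 kcal/mol at B3LYP/def2-SVP and 88.2 kcal/mol at M06-2X/def2-TZVP.

What does the product cost relative to the reactant? The geometry's own level yields a reaction energy of 44.4 kcal/mol in electronic energy between the minima at the two ends of the path at B3LYP-D3(BJ)/def2-SVP in the gas phase. Leaving the dispersion term out yields a reaction energy of 44.1 kcal/mol in electronic energy between the minima at the two ends of the path at B3LYP/def2-SVP//B3LYP-D3(BJ)/def2-SVP in the gas phase. The third level returns a reaction energy of 38.6 kcal/mol in electronic energy between the minima at the two ends of the path at M06-2X/def2-TZVP//B3LYP-D3(BJ)/def2-SVP in the gas phase.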